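`C[N:6](C)Cc1ccco1.CO[CH2:4][Br:8]`

Nitrogen N6 in `C[N:6](C)Cc1ccco1` carries two methyl groups and a methylene group that leads on to a furan ring. Carbon C4 in `CO[CH2:4][Br:8]` carries a bromine, Br8, two hydrogens and an ether oxygen that bears a methyl group. The step as drawn is `C[N:6](C)Cc1ccco1.CO[CH2:4][Br:8]>>CO[CH2:4][N+:6](C)(C)Cc1ccco1.[Br-:8]`. N6-C4 forms and C4-Br8 breaks. The nitrogen ends with a formal positive charge, and the bromine leaves as bromide.

As drawn, from left to right, this step is a Menshutkin reaction (an amine with an alkyl halide).

What would one expect from these structures alone? The forecaster judged N6 a good nucleophile. It reasoned that the lone pair of the neighbouring oxygen should stabilize positive charge developing at C4. It concluded that these two features should ease the climb to the saddle point. The forecaster expected the polar medium to stabilize the separating charges as well. For the whole step, the forecaster reasoned that the new carbon-nitrogen bond should be stronger than the carbon-bromine bond that goes. It expected the step to release energy, with both ions well stabilized by the medium.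

How high is the climb, then? Energies are given in electronic energy at ωB97M-V/def2-TZVP//B3LYP-D3(BJ)/ma-def2-SVP (with p functions on hydrogen) in a conductor-like polarizable continuum model of acetonitrile, unless something else is named, and a barrier is counted from the separated molecules; the geometries were optimised in that medium too. The calculation finds a barrier in electronic energy above the separated molecules at ωB97M-V/def2-TZVP//B3LYP-D3(BJ)/ma-def2-SVP (with p functions on hydrogen) in a conductor-like polarizable continuum model of acetonitrile that comes to 2.7 kcal/mol. On the height of the saddle point, the blind forecast of 9.0 kcal/mol for the barrier in electronic energy above the separated molecules at ωB97M-V/def2-TZVP//B3LYP-D3(BJ)/ma-def2-SVP (with p functions on hydrogen) in a conductor-like polarizable continuum model of acetonitrile was 6.3 kcal/mol too high.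

What happens to this barrier when the bare electronic energy gives way to other kinds of energy? Zero-point energy is the first term to bring in, and it leaves a barrier in electronic energy with zero-point energy above the separated molecules at ωB97M-V/def2-TZVP//B3LYP-D3(BJ)/ma-def2-SVP (with p functions on hydrogen) in a conductor-like polarizable continuum model of acetonitrile that comes to 3.3 kcal/mol.

The enthalpy of activation is the difference in enthalpy between the saddle point and the starting molecules, which holds the electronic energy, the zero-point energy, the thermal energy of motion and a pressure-volume term. Its count gives a barrier in enthalpy above the separated molecules at ωB97M-V/def2-TZVP//B3LYP-D3(BJ)/ma-def2-SVP (with p functions on hydrogen) in a conductor-like polarizable continuum model of acetonitrile that comes to 3.7 kcal/mol.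

Going from electronic energy to free energy (harmonic, 1 atm) at B3LYP-D3(BJ)/ma-def2-SVP (with p functions on hydrogen) in a conductor-like polarizable continuum model of acetonitrile raises the barrier, counted from the separated molecules, by 10.9 kcal/mol. The barrier on that footing is a barrier in free energy (harmonic, 1 atm) above the separated molecules at ωB97M-V/def2-TZVP//B3LYP-D3(BJ)/ma-def2-SVP (with p functions on hydrogen) in a conductor-like polarizable continuum model of acetonitrile that comes to 13.6 kcal/mol.

The low modes can be handled in another way. Going from electronic energy to free energy (low modes after Grimme, 1 atm) at B3LYP-D3(BJ)/ma-def2-SVP (with p functions on hydrogen) in a conductor-like polarizable continuum model of acetonitrile raises the barrier, counted from the separated molecules, by 12.8 kcal/mol. That treatment gives a barrier in free energy (low modes after Grimme, 1 atm) above the separated molecules at ωB97M-V/def2-TZVP//B3LYP-D3(BJ)/ma-def2-SVP (with p functions on hydrogen) in a conductor-like polarizable continuum model of acetonitrile that comes to 15.5 kcal/mol.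

The standard state is the remaining choice. Harmonic modes at the molar standard state yield a barrier in free energy (harmonic, 1 M) above the separated molecules at ωB97M-V/def2-TZVP//B3LYP-D3(BJ)/ma-def2-SVP (with p functions on hydrogen) in a conductor-like polarizable continuum model of acetonitrile that comes to 11.7 kcal/mol. The low-mode treatment at that same standard state yields a barrier in free energy (low modes after Grimme, 1 M) above the separated molecules at ωB97M-V/def2-TZVP//B3LYP-D3(BJ)/ma-def2-SVP (with p functions on hydrogen) in a conductor-like polarizable continuum model of acetonitrile that comes to 13.6 kcal/mol.

From where is the climb counted? The separated molecules are one zero. The complex of the two partners, the minimum at the reactant end of the path, is the other. Counted from that complex, the path has a barrier in electronic energy above the complex of the two partners at ωB97M-V/def2-TZVP//B3LYP-D3(BJ)/ma-def2-SVP (with p functions on hydrogen) in a conductor-like polarizable continuum model of acetonitrile that comes to 5.5 kcal/mol. The free-energy count from the same complex is a barrier in free energy (harmonic, 1 M) above the complex of the two partners at ωB97M-V/def2-TZVP//B3LYP-D3(BJ)/ma-def2-SVP (with p functions on hydrogen) in a conductor-like polarizable continuum model of acetonitrile that comes to 6.2 kcal/mol.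

Where does the step lead? The path shows a reaction energy of -24.8 kcal/mol in electronic energy between the minima at the two ends of the path at ωB97M-V/def2-TZVP//B3LYP-D3(BJ)/ma-def2-SVP (with p functions on hydrogen) in a conductor-like polarizable continuum model of acetonitrile. The geometry calculation shows a reaction energy of -24.1 kcal/mol in electronic energy between the minima at the two ends of the path at B3LYP-D3(BJ)/ma-def2-SVP (with p functions on hydrogen) in a conductor-like polarizable continuum model of acetonitrile. The step also has a reaction energy of -22.2 kcal/mol in electronic energy between the separate, relaxed molecules of the two sides at ωB97M-V/def2-TZVP//B3LYP-D3(BJ)/ma-def2-SVP (with p functions on hydrogen) in a conductor-like polarizable continuum model of acetonitrile. As to the energy of the whole step, the blind forecast of -11.0 kcal/mol for the reaction energy in electronic energy between the separate, relaxed molecules of the two sides at ωB97M-V/def2-TZVP//B3LYP-D3(BJ)/ma-def2-SVP (with p functions on hydrogen) in a conductor-like polarizable continuum model of acetonitrile was 11.2 kcal/mol too high.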